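The methoxy member is `C1C[N+:1]([O-:8])=[CH:3]C1.CO/[CH:7]=[CH:4]/C>>CO[C@H:7]1[O:8][N:1]2CCC[C@@H:3]2[C@@H:4]1C`, and the methyl member is `C1C[N+:1]([O-:8])=[CH:3]C1.C/[CH:4]=[CH:7]/C>>C[C@@H:4]1[C@@H:3]2CCC[N:1]2[O:8][C@H:7]1C`. The two reactions drawn here belong to one class: read from left to right, each is a 1,3-dipolar cycloaddition of a nitrone to an alkene.

Both members start from the same nitrone, a five-membered ring in which N1 carries the formal positive charge and is double-bonded to C3, which bears one hydrogen. O8 sits on N1 and carries the formal negative charge, and three methylene groups complete the ring between C3 and N1. The alkene partner is also the same at one end: C4 bears a methyl group and is double-bonded to C7, and the two substituents on this double bond are trans as drawn. In both members C3-C4 forms between the nitrone carbon and the alkene, and O8-C7 forms between the nitrone oxygen and the other alkene carbon. No bond breaks as drawn: C3-N1 drops to a single bond, and C4-C7 drops to a single bond. The one group that changes stands on C7: a methoxy group in the methoxy member, a methyl group in the methyl member. It sits directly on an atom that gains a bond. Each product is a neutral bicycle, whose new five-membered ring of O8, N1, C3, C4 and C7 shares N1 and C3 with the original ring; C4 keeps its methyl group, and C7 keeps the varied group.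

No lower barrier is named where the two lie within 1.0 kcal/mol; the two barriers have the same kind of zero: the separated molecules; each structure is the one optimised at B3LYP-D3(BJ)/def2-SVP, whatever the level of its energy; the numbers compared are electronic energies in the gas phase. At B3LYP/def2-SVP the calculation gives 16.1 kcal/mol for the methoxy member and 18.3 kcal/mol for the methyl member, a gap of 2.2 kcal/mol with the methoxy member as the lower. For the methoxy member the barrier at B3LYP-D3(BJ)/def2-SVP is 7.8 kcal/mol, for the methyl member it is 9.4 kcal/mol: the two lie 1.6 kcal/mol apart, and the methoxy member has the lower barrier. Going from B3LYP/def2-SVP to B3LYP-D3(BJ)/def2-SVP, the barrier of the methoxy member moves by -8.3 kcal/mol, that of the methyl member by -8.9 kcal/mol; the gap between the two, counted as the methyl member's barrier less the methoxy member's, changes from +2.2 kcal/mol to +1.6 kcal/mol, by 0.6 kcal/mol. Among 211 counted pairs that 286 reactions of the class form, by size, the median move is 8.6 kcal/mol for a barrier and 0.5 kcal/mol for a gap, and eight gaps of ten move by 1.0 kcal/mol or less; of the 134 pairs whose gap is called at B3LYP/def2-SVP, the order at B3LYP-D3(BJ)/def2-SVP is the same in 121, the reverse in none and too close to call in 13; this pair is among those counted. When a further pair of the class is taken up, the gap at B3LYP-D3(BJ)/def2-SVP is estimated as the gap at B3LYP/def2-SVP, plus or minus 1.0 kcal/mol in eight cases of ten; the barriers themselves move at least twice as far: 8.6 kcal/mol in the median against 0.5 kcal/mol; these numbers leave aside how near either level comes to the truth. With 0.6 kcal/mol, the move of this pair's gap lies within the allowance of 1.0 kcal/mol; the pair's order holds: the methoxy member has the lower barrier at B3LYP/def2-SVP and at B3LYP-D3(BJ)/def2-SVP.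

How often such an estimate holds was counted on some computed cases of the class; for further cases it may hold less often.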